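Let us start with what the board shows before any number comes in. Here is the methoxy reaction: `C=C[C:9]#[N+:7][O-:8].CO[C:6]#[CH:2]>>C=C[c:9]1[n:7][o:8][cH:2][c:6]1OC`. The nitrile oxide `C=C[C:9]#[N+:7][O-:8]` has a vinyl group on its carbon, C9, and that carbon is one end of the dipole; the other end is the oxygen, O8. The alkyne partner `[CH:2]#[C:6]OC` has a hydrogen on its terminal carbon, C2, and the methoxy group on C6. The second reaction keeps the same dipole and puts a tert-butyl group on C6: `C=C[C:9]#[N+:7][O-:8].CC(C)(C)[C:6]#[CH:2]>>C=C[c:9]1[n:7][o:8][cH:2][c:6]1C(C)(C)C`. In both, two bonds form, C9-C6 and O8-C2, and the product is a five-membered isoxazole ring, `C=Cc1nocc1OC` in the methoxy case. The one change we have made therefore sits directly on an atom that gains a bond, and that atom's partner carries the vinyl group.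

What would one expect from these drawings? The forecaster reasoned that methoxy would push electrons into the triple bond and activate the whole alkyne. It expected the same donation to leave C6 as the electron-poor end, a mismatched pairing with the electrophilic C9. That mismatch should cancel part of the benefit, though the alkyne should still gain overall. The forecaster thought that tert-butyl would be a weak donor and would bring repulsion between C6 and the vinyl-bearing C9. The forecaster judged the repulsion the greater penalty, and it concluded that the methoxy member would have the lower barrier. It guessed a size for the gap as well.

Here the level is ωB97M-V/def2-TZVP//B3LYP-D3(BJ)/def2-SVP in the gas phase, energies are told in electronic energy and a barrier is measured from the separated molecules, save where something else is named. On the ordering of the two members, the blind forecast that the methoxy member would have the lower barrier holds: the barrier in electronic energy above the separated molecules at ωB97M-V/def2-TZVP//B3LYP-D3(BJ)/def2-SVP in the gas phase for the tert-butyl member, 19.5 kcal/mol, is higher than that for the methoxy member, 16.0 kcal/mol. The barrier in electronic energy above the separated molecules at ωB97M-V/def2-TZVP//B3LYP-D3(BJ)/def2-SVP in the gas phase of the methoxy member lies 3.5 kcal/mol below that of the tert-butyl member. The size of the gap: the blind forecast of 2.5 kcal/mol for the gap by which the methoxy member would lie below the other, both barriers taken in electronic energy above the separated molecules at ωB97M-V/def2-TZVP//B3LYP-D3(BJ)/def2-SVP in the gas phase, came out 1.0 kcal/mol too small, which counts as a hit. A second pair of barriers goes beside these. The barrier in electronic energy above the separated molecules at B3LYP-D3(BJ)/def2-SVP in the gas phase for the methoxy member, 11.3 kcal/mol, is lower than that for the tert-butyl member, 15.1 kcal/mol.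

Now we look at the two saddle points, one bond at a time. The varied group stands on C6. The bond to ask about now is C9-C6. C9-C6 at the transition state of the methoxy member, 2.19 Å, is shorter than that bond at the transition state of the tert-butyl member, 2.33 Å. Then we cross to the other end of the dipole, to O8-C2. O8-C2 at the transition state of the tert-butyl member, 2.22 Å, is shorter than that bond at the transition state of the methoxy member, 2.39 Å.

For progress along a bond we need a yardstick: by bond order is meant the Wiberg bond order in the IAO basis, at B3LYP-D3(BJ)/def2-SVP. Take the tert-butyl member on its own. C9-C6 and O8-C2 are about equally far along at the transition state of the tert-butyl member. How do the two members compare in the way the two new bonds share the work? The two members are about the same in the share of its change in bond order that C9-C6 has made and the share of its change in bond order that O8-C2 has made, all at the transition state. And where on the path do the saddle points sit? The transition state is early in both members. Where does each reaction end up? The reaction energy in electronic energy between the separate, relaxed molecules of the two sides at ωB97M-V/def2-TZVP//B3LYP-D3(BJ)/def2-SVP in the gas phase for the methoxy member, -87.7 kcal/mol, is lower than that for the tert-butyl member, -80.3 kcal/mol.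

Does the O8-C2 distance go along with the barrier in this pair?

In this pair the lower barrier in electronic energy above the separated molecules at ωB97M-V/def2-TZVP//B3LYP-D3(BJ)/def2-SVP in the gas phase goes with the longer O8-C2 distance at the transition state.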